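Start from the drawing, with the groups on and next to the reacting atoms: `O=c1o[cH:3][cH:6][c:4](C(F)(F)F)[cH:5]1.FC(F)(F)[C:9]#[CH:7]>>O=C1O[C@H:3]2[CH:6]=[C:4](C(F)(F)F)[C@@H:5]1[CH:7]=[C:9]2C(F)(F)F`. The step drawn here, read from left to right, is a Diels-Alder reaction of a 2-pyrone with an alkyne. The pyrone is a six-membered ring in which the ester group supplies the ring oxygen and the carbonyl carbon. C3 carries one hydrogen and is bonded to the ring oxygen. C5 carries one hydrogen and is bonded to the carbonyl carbon. C4, next to C5, bears a trifluoromethyl group, and C6 carries one hydrogen and links C4 to C3. The alkyne is terminal: C7 carries one hydrogen, and C9 bears the second trifluoromethyl group. Two bonds form. C5-C7 joins the carbon beside the carbonyl to the hydrogen-bearing alkyne end, and C3-C9 joins the carbon beside the ring oxygen to the alkyne carbon with the trifluoromethyl group. In the pyrone part, C6-C3 drops to a single bond, C5-C4 drops to a single bond, and C4-C6 rises to a double bond. C7-C9, a triple bond in the alkyne, is a double bond in the product. The product's six-carbon ring runs C3, C6, C4, C5, C7, C9, and the ester group bridges C3 and C5 across it. C3 and C5 are the two stereocentres drawn in the product. As its zero a barrier has the separated molecules; the level is B3LYP-D3(BJ)/def2-SVP throughout, and the kind of energy is electronic; the geometries are those optimised in the gas phase, and a solvent model enters by single-point energies on them. The barrier of this step is 14.2 kcal/mol in the gas phase, 14.8 kcal/mol in a conductor-like polarizable continuum model of acetonitrile, and the shift is +0.6 kcal/mol. In the class as counted, 389 steps, eight of ten shifts lie from +0.4 kcal/mol to +2.2 kcal/mol, around a median of +1.3 kcal/mol; this step, itself counted, lies within that span. For a further step that belongs to this class, the class's rule gives that step's barrier in the conductor-like model of acetonitrile as the one in the gas phase plus 1.3 kcal/mol; the margin on that is 0.9 kcal/mol, the farthest that the span runs from its median; the margin takes up the spread of the shift: how near a continuum model comes to a real solvent is another matter; more than half of the median shift is margin here (0.9 kcal/mol of 1.3 kcal/mol): the direction carries to a further step, the size much less so. For the step at hand, 14.2 kcal/mol plus 1.3 kcal/mol gives 15.5 kcal/mol; computed in the conductor-like model of acetonitrile, the barrier is 14.8 kcal/mol; the two lie 0.7 kcal/mol apart, inside the margin; without the 1.3 kcal/mol of the rule the gap is 0.6 kcal/mol, the smaller of the two: here the 1.3 kcal/mol takes the estimate further off.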